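`O=C1CC/[N+:8](=[CH:2]/C2CC2)[N-:4]1.[CH2:9]=[O:7]`

Two bonds have to be made, C2-O7 and N4-C9, in the reaction as drawn: `O=C1CC/[N+:8](=[CH:2]/C2CC2)[N-:4]1.[CH2:9]=[O:7]>>O=C1CC[N:8]2[C@H:2](C3CC3)[O:7][CH2:9][N:4]12`. As drawn, from left to right, this step is a 1,3-dipolar cycloaddition of an azomethine imine to a carbonyl group. Now read the atoms one by one, sceptically. The first molecule, `O=C1CC/[N+:8](=[CH:2]/C2CC2)[N-:4]1`, is built on a five-membered ring. Within that ring N8 and N4 are neighbours: N8 carries a formal positive charge and a double bond to C2, and N4 carries a formal negative charge. C2 bears a cyclopropyl group. The carbonyl carbon of the ring is joined to N4, and two methylene groups link it to N8. The second molecule, `[CH2:9]=[O:7]`, holds C9 and O7 in a double bond. C2-N8 drops to a single bond, and O7-C9 drops to a single bond. No drawn bond breaks. The product, `O=C1CC[N:8]2[C@H:2](C3CC3)[O:7][CH2:9][N:4]12`, has two five-membered rings fused at the nitrogen-nitrogen bond. The new ring runs through N8, C2, O7, C9 and N4. C2 is drawn there as a stereocentre. The carbonyl group of the first ring is drawn alike on both sides.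

All of that comes from the drawing; energies and bond orders come from the calculation. Terms need stating for every number here: unless the sentence names something else, read every energy as electronic energy at B3LYP-D3(BJ)/def2-SVP in the gas phase and every barrier as measured from the complex of the two partners. Likewise, bond orders are Wiberg bond orders in the IAO basis and charges are IAO charges.

Take C2-O7 and N4-C9 and ask for numbers: how long are these two contacts partway along the path, and what does the energy stand at there? Once 49% of the stretch of the path in which the bonds change lies behind, the electronic energy at B3LYP-D3(BJ)/def2-SVP in the gas phase has come to 12.0 kcal/mol above the complex of the two partners; C2-O7 measures 2.09 Å (bond order 0.27), N4-C9 measures 1.90 Å (0.49). Where, then, is the transition state? The transition state lies at 53% of the stretch of the path in which the bonds change. How high does that saddle point stand? The calculation finds a 12.2 kcal/mol barrier at B3LYP-D3(BJ)/def2-SVP in the gas phase, in electronic energy, above the complex of the two partners, beside a 10.9 kcal/mol barrier at ωB97M-V/def2-TZVP//B3LYP-D3(BJ)/def2-SVP in the gas phase, in electronic energy, above the complex of the two partners. How far have the two forming bonds changed at that transition state? At the transition state the two forming bonds stand, on average, at 42% of their change in bond order; under 40% counts as early and over 60% as late, so it is central; the per cent of the stretch measures something else, the place on the way. The path has a single stage.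

Past the saddle point, what do C2-O7 and N4-C9 measure, and what is the energy there? Once 98% of the stretch of the path in which the bonds change lies behind, the electronic energy at B3LYP-D3(BJ)/def2-SVP in the gas phase has come to 8.9 kcal/mol below the complex of the two partners; C2-O7 measures 1.46 Å (bond order 0.89), N4-C9 measures 1.51 Å (0.92). From the point at 98% of that stretch the energy has 5.4 kcal/mol yet to fall to the minimum at the product end of the path. The step carries a -14.3 kcal/mol reaction energy at B3LYP-D3(BJ)/def2-SVP in the gas phase, in electronic energy, between the minima at the two ends of the path.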